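`CC[N:9]=[N+:2]=[N-:7].CCOC(=O)C[C:8]#[CH:5]>>CCOC(=O)C[c:8]1[n:7][n:2][n:9](CC)[cH:5]1`

`CC[N:9]=[N+:2]=[N-:7].c1ccc(C[C:8]#[CH:5])nc1>>CC[n:9]1[n:2][n:7][c:8](Cc2ccccn2)[cH:5]1`

One class holds both reactions shown: taken from left to right as drawn, either one is a 1,3-dipolar cycloaddition of an azide to an alkyne.

One group separates the two structures: an ethoxycarbonyl group in the ethoxycarbonyl member stands where the 2-pyridyl member has a 2-pyridyl ring. On the left-hand side of each reaction stand two molecules: an azide, with an ethyl group on N9 and the chain N9, N2, N7, and a terminal alkyne, with C5 as its hydrogen-bearing end and C8 as its inner carbon. On the right-hand side stands one molecule with a ring of five atoms, running C8, N7, N2, N9, C5 and back to C8. In both reactions the right-hand side has two bonds that the left-hand side lacks: the new bond N9-C5 and the new bond N7-C8. No bond between labelled atoms is gone, and the triple bond C5-C8 of the left-hand side is a ring bond on the right-hand side. The changed group sits on neither of the atoms whose bonds change. On each side a methylene carbon stands on C8, and the changed group stands on that methylene carbon, one atom off C8. In the 2-pyridyl member the attachment is through the ring carbon next to the pyridine nitrogen.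

Both reaction energies are defined alike: the difference between the separate, relaxed molecules of the two sides, with the left-hand side subtracted; the reaction energies compared are electronic ones, from the single level B3LYP-D3(BJ)/def2-SVP; the same structures, those optimised in the gas phase, are used in both media; two reaction energies within 1.0 kcal/mol of each other are too close to call; otherwise the more negative one is named as the lower. In the gas phase the ethoxycarbonyl member shows a reaction energy of -78.4 kcal/mol, the 2-pyridyl member one of -76.1 kcal/mol; the ethoxycarbonyl member's reaction energy is the lower of the two, by 2.3 kcal/mol. In a conductor-like polarizable continuum model of acetonitrile the reaction energy of the ethoxycarbonyl member is -78.0 kcal/mol and that of the 2-pyridyl member -77.6 kcal/mol: a difference of 0.4 kcal/mol, too close to call. The difference, the 2-pyridyl member's reaction energy less the ethoxycarbonyl member's, is itself a reaction energy: that of a formal exchange, the 2-pyridyl member's reaction run forwards and the ethoxycarbonyl member's run backwards. On going from the gas phase to the conductor-like model of acetonitrile the reaction energy of the ethoxycarbonyl member shifts by +0.4 kcal/mol, the one of the 2-pyridyl member by -1.5 kcal/mol; with its sign, the difference is +2.3 kcal/mol before and +0.4 kcal/mol after the change, 1.9 kcal/mol apart. From 327 reactions of this class 420 pairs were formed and counted: a pair's difference changes by a median of 0.4 kcal/mol, against 1.2 kcal/mol for a reaction energy alone, both as sizes; in eight pairs out of ten the change is 1.0 kcal/mol or less; a lower member is named in the gas phase in 264 pairs; in the conductor-like model of acetonitrile that member stays lower in 215, gives way in 1, and the call is too close in 48; this pair was itself counted. In the case of one more pair from this class, the difference in the gas phase is kept as the estimate in the conductor-like model of acetonitrile, with 1.0 kcal/mol either way covering eight cases out of ten; the lower member stays the lower in 215 of 264 pairs that can be ranked; single reaction energies are shifted at least twice as much, 1.2 kcal/mol against 0.4 kcal/mol in the median; what is measured is the change of medium, not the error of the continuum model. This pair's own difference changes by 1.9 kcal/mol between the two settings, outside the rule's 1.0 kcal/mol; in the gas phase the lower reaction energy belongs to the ethoxycarbonyl member; in the conductor-like model of acetonitrile the call is too close.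

How often such an estimate holds was counted on some computed cases of the class; for further cases it may hold less often.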